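Begin with me at the reactant end of the path, where no bond has started to change and the two molecules are still apart: `C[N-:1][N+:7]#[C:8]C(F)(F)F.CO/[CH:5]=[CH:3]/C>>CO[C@@H:5]1[N:1](C)[N:7]=[C:8](C(F)(F)F)[C@H:3]1C`. As drawn, from left to right, this step is a 1,3-dipolar cycloaddition of a nitrile imine to an alkene.

What do you have on the left? The nitrile imine is `C[N-:1][N+:7]#[C:8]C(F)(F)F`. Its N1 carries a methyl group and the formal negative charge. Its N7 carries the formal positive charge, is bonded to N1, and is joined to C8 by a triple bond. C8 in turn bears a trifluoromethyl group. The alkene is `CO/[CH:5]=[CH:3]/C`. Its C5 and C3 are joined by a double bond; C5 bears a methoxy group and one hydrogen, and C3 bears a methyl group and one hydrogen. The methoxy and methyl groups are drawn trans across that double bond.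

Which atoms meet? Look at the two ends of each molecule. Two bonds form. C8-C3 is a new bond, and it joins the carbon bearing the trifluoromethyl group to the carbon bearing the methyl group. N1-C5 is the other new bond, and it joins the nitrogen bearing its methyl group to the carbon bearing the methoxy group.

And what gives way on the other side of the ledger? No bond breaks outright. C3-C5 drops to a single bond. C8-N7, drawn as a triple bond on the left, drops to a double bond. N1-N7 is drawn as a single bond on both sides. The formal charges on N1 and N7 are gone from the drawn product.

So what do you have on the right? The product is `CO[C@@H:5]1[N:1](C)[N:7]=[C:8](C(F)(F)F)[C@H:3]1C`, a five-membered ring of C5, N1, N7, C8 and C3. N1 still has its methyl group, C8 its trifluoromethyl group, C3 its methyl group and C5 its methoxy group. C3 and C5 are both drawn as stereocentres. Every atom of both reactants is still there. At the saddle point, the reacting atoms form a ring of five atoms.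

Energies are electronic, at B3LYP-D3(BJ)/def2-SVP in the gas phase, counted from the complex of the two partners; how far a bond has come means the share made of its change in Wiberg bond order between the path's two ends. The barrier comes to 7.5 kcal/mol, the reaction energy to -63.8 kcal/mol. The saddle point has C8-C3 at 2.27 Å (bond order 0.25) and N1-C5 at 2.77 Å (bond order 0.10). 17%: so far, on the mean, the two forming bonds have come at the saddle point; over 273 steps of the class, computed alike, the median is 23%, and the middle eight tenths run from 19% to 26%: this step lies under the lower end of that span. These steps split at their median reaction energy, -56.0 kcal/mol: the more downhill half has its saddle points at a median of 22%, the other half at 25%: in this class the bonds have come less far at the saddle points of the more downhill steps; this step is of the more downhill half. Three classes computed alike, in the order of their median reaction energies, each with that median and with the median of how far the bonds have come at its saddle points: this step's own class, 273 steps: -56.0 kcal/mol, 23%; 657 steps of the kind a 1,3-dipolar cycloaddition of a diazo compound to an alkene: -23.3 kcal/mol, 34%; 509 steps of the kind a Cope rearrangement: -2.0 kcal/mol, 49%. In this step's class the bonds have come within 4 points of the class's median in eight of ten or more of the steps: so much to allow for on a next step of the class; less far the more downhill that next step is. At the more reliable ωB97M-V/def2-TZVP the median reaction energy for the 1,3-dipolar cycloaddition of a diazo compound to an alkene would be about -31 kcal/mol in place of -23.3 kcal/mol.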